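On seeing `C/[C-:9]=C(\N)[N+:4](C)(N)[CH3:5]>>C[C:9](=C(N)[N:4](C)N)[CH3:5]`, the forecaster thought of a methyl group on the move. What does the drawing itself say? N4 carries a positive formal charge and C9 a negative one. Both atoms stand on the central carbon, which also bears an amino group, and C5 is a methyl group on N4. In the product C5 sits on C9 and neither formal charge remains: C5-N4 breaks and C5-C9 forms.

What has to be known first is how a methyl group could make that trip. The forecaster pictured a ring through C5, C9, the central carbon and N4, with C5 bridging its two partners. It reasoned that such a shift would be unfavourable for the orbitals. It also argued that methyl would be a poor migrating group, unable to support a bridged state as hydrogen or an aryl group could. The forecaster judged that this geometry would cost a great deal, even in a step that should run strongly downhill. It thought the high energy of the charged reactant and the amino groups would give some help, but it expected the ring geometry to outweigh that help.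

And how long should the two partial bonds be? The forecaster expected the bond to nitrogen to be stretched and the bond to C9 to be the longer of the two. It reasoned that both would stand well away from their equilibrium values with the methyl group bridging, and it concluded that the transition state would be central.

Does a single saddle point connect the two ends? The path runs in one stage, with a single imaginary frequency of 533i cm-1. Before any energy, the terms must be fixed: the level is ωB97M-V/def2-TZVP//B3LYP-D3(BJ)/def2-SVP in the gas phase and the energies are given in electronic energy, unless something else is named; a barrier is counted from the minimum at the reactant end of the path.

How high is the climb? The calculation gives a 45.4 kcal/mol barrier in electronic energy above the minimum at the reactant end of the path at ωB97M-V/def2-TZVP//B3LYP-D3(BJ)/def2-SVP in the gas phase. The blind forecast of 32.0 kcal/mol for the barrier in electronic energy above the minimum at the reactant end of the path at ωB97M-V/def2-TZVP//B3LYP-D3(BJ)/def2-SVP in the gas phase came out 13.4 kcal/mol too low. And the two ends of the path? Between them lies a reaction energy of -62.7 kcal/mol in electronic energy between the minima at the two ends of the path at ωB97M-V/def2-TZVP//B3LYP-D3(BJ)/def2-SVP in the gas phase.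

Where do the atoms stand on the way? The breaking bond begins with C5-N4 at 1.48 Å at the reactant end of the path, and the optimised structure has C5-N4 at 1.99 Å at the transition state. The forecast of 1.92 Å for C5-N4 came out 0.07 Å too short, which counts as a hit. For the forming bond the geometries hold C5-C9 at 1.50 Å at the product end of the path and C5-C9 at 2.35 Å at the transition state. The forecast of 2.12 Å for C5-C9 came out 0.23 Å too short.

What do the electrons do? A definition comes next: the bond orders are of Wiberg's kind, in the IAO basis and the charges are IAO charges, at B3LYP-D3(BJ)/def2-SVP. N4 and C9 carry the formal charges in the drawing. What do the computed charges say? N4 has a charge of 0.14 e on N4 at the reactant end of the path and a charge of 0.03 e on N4 at the transition state. C9 has a charge of -0.37 e on C9 at the reactant end of the path and a charge of -0.30 e on C9 at the transition state.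

What motion crosses the saddle point? Of the stretching of the two forming and breaking bonds in the imaginary mode, C5-N4 makes up 77%.

How far have the two bonds come? The calculation assigns a C5-C9 bond order of 0.44 at the transition state and a C5-N4 bond order of 0.46. C5-C9 has made 42% of its change in bond order, and C5-N4 has made 53% of its change in bond order. On average the two forming and breaking bonds stand at 47% of their change in bond order, with a synchronicity of 0.88 at the transition state. On the position of the saddle along the path, the blind forecast that the transition state would be central holds: the saddle point is central.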